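`O=[C:6]1[CH2:4][C@@H:5](c2cccc(C(F)(F)F)c2)[O:8]1>>O=[C:6]=[O:8].FC(F)(F)c1cccc([CH:5]=[CH2:4])c1`

`O=[C:6]1[CH2:4][C@H:5](c2ccncc2)[O:8]1>>O=[C:6]=[O:8].c1cc([CH:5]=[CH2:4])ccn1`

The two reactions drawn here belong to one class: read from left to right, each is a loss of carbon dioxide from a beta-lactone ([2+2] cycloreversion to an alkene).

Apart from the configuration drawn at C5, which does not affect the barriers, the single change between the two structures is the aromatic ring on C5. The 3-(trifluoromethyl)phenyl member carries a benzene ring with a trifluoromethyl group meta to the ring carbon bonded to C5. The 4-pyridyl member carries a pyridine ring joined to C5 through the carbon opposite its nitrogen. Each reactant has a four-membered ring that runs C4, C5, O8, C6. C6 is the carbonyl carbon and bears the exocyclic oxygen, C4 is a methylene carbon, C5 is a methine carbon and O8 is the ring oxygen. In both members, two ring bonds break, C4-C6 and C5-O8, and no bond forms between atoms that were unbonded. C4-C5 rises to a double bond. O8-C6 rises to a double bond. The aromatic ring stands directly on C5, an atom that gives up its bond to oxygen. The trifluoromethyl group and the pyridine nitrogen lie further off, within that ring, and neither is a reacting atom. Each member gives carbon dioxide, built from C6, O8 and the carbonyl oxygen, and an alkene with C4 as its methylene end and C5 as the carbon that bears the aromatic ring of that member.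

Two barriers that lie 1.0 kcal/mol or less apart count as too close to call; the zero of both barriers is the reactant at its lowest located minimum; both media use one set of geometries, optimised in the gas phase; the numbers compared are electronic energies at B3LYP-D3(BJ)/def2-SVP.

In the gas phase one finds a barrier of 33.5 kcal/mol for the 3-(trifluoromethyl)phenyl member and of 35.2 kcal/mol for the 4-pyridyl member: the two lie 1.7 kcal/mol apart, and the 3-(trifluoromethyl)phenyl member has the lower barrier.

In a conductor-like polarizable continuum model of acetonitrile the barrier is 28.0 kcal/mol for the 3-(trifluoromethyl)phenyl member and 31.4 kcal/mol for the 4-pyridyl member; the 3-(trifluoromethyl)phenyl member's is the lower by 3.4 kcal/mol.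

Going from the gas phase to the conductor-like model of acetonitrile, the barrier of the 3-(trifluoromethyl)phenyl member moves by -5.5 kcal/mol, that of the 4-pyridyl member by -3.8 kcal/mol; the gap, the 4-pyridyl member's barrier less the 3-(trifluoromethyl)phenyl member's, goes from +1.7 kcal/mol to +3.4 kcal/mol: a move of 1.7 kcal/mol.

With 196 pairs of 106 reactions of this class counted, 4.3 kcal/mol is the median size of a barrier's move and 1.4 kcal/mol that of a gap's; eight of ten gaps move by 3.1 kcal/mol or less; the order that is called in the gas phase, in 151 pairs, stands in the conductor-like model of acetonitrile in 140, is turned round in none and is too close to call in 11; the count takes in this pair too.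

As for a further pair of this class, the gap in the conductor-like model of acetonitrile is usually found within 3.1 kcal/mol of the gap in the gas phase; against a gap's 1.4 kcal/mol, a barrier's own median move is 4.3 kcal/mol: twice as much or more; how true the continuum model is lies outside these numbers.

Worked on this pair: a move of 1.7 kcal/mol, within the allowance of 3.1 kcal/mol; the pair's order holds: the 3-(trifluoromethyl)phenyl member has the lower barrier in the gas phase and in the conductor-like model of acetonitrile.

How often such an estimate holds was counted on some computed cases of the class; for further cases it may hold less often.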